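The bonds that have to be made and broken carry their atom labels in the reaction `COC(=O)C[C:4](=[O:7])[CH:8]=[C:10]=[O:3].C[C:6](C(F)(F)F)=[O:2]>>COC(=O)C[C:4]1=[CH:8][C:10](=[O:3])[O:2][C@@:6](C)(C(F)(F)F)[O:7]1`. As drawn, from left to right, this step is a [4+2] cycloaddition of an alpha-oxoketene with a carbonyl compound to a 1,3-dioxin-4-one. Two bonds form, O7-C6 and C10-O2, and no bond breaks outright; every other change is a change of bond order. The alpha-oxoketene `COC(=O)C[C:4](=[O:7])[CH:8]=[C:10]=[O:3]` holds its reacting atoms in one stretch of four heavy atoms plus a terminal oxygen: O7 is double-bonded to C4, C4 is singly bonded to C8, C8 bears one hydrogen and is double-bonded to C10, and C10 is double-bonded to O3. C4 also bears a methylene group that leads on to the methyl ester group, and no bond of that side chain changes. The ketone `C[C:6](C(F)(F)F)=[O:2]` brings C6 and O2, joined by a double bond; C6 bears a methyl group and a trifluoromethyl group. O7 joins C6 in the new bond O7-C6, and O2 joins C10 in the new bond C10-O2. O7-C4 drops to a single bond, C6-O2 drops to a single bond, and C8-C10 drops to a single bond, and C4-C8 rises to a double bond. The C10-O3 bond is drawn double on both sides of the reaction. The product `COC(=O)C[C:4]1=[CH:8][C:10](=[O:3])[O:2][C@@:6](C)(C(F)(F)F)[O:7]1` holds a new six-membered ring of C4, C8, C10, O2, C6 and O7. C6 now bears two ring oxygens, the methyl group and the trifluoromethyl group, and is drawn as a stereocentre; C10 is a ring carbonyl carbon with O3 outside the ring. Counted from the complex of the two partners: electronic energies, gas phase, geometries from B3LYP-D3(BJ)/def2-SVP throughout. Counted from the separated molecules this step's barrier at B3LYP-D3(BJ)/def2-SVP is negative, -3.6 kcal/mol: the two first bind to a complex 11.8 kcal/mol below them, and the saddle point still lies below where they started; so the barriers here count from that complex. The depth of the complex is no sharp number here: in a double-zeta basis close partners borrow each other's basis functions, and that lowers both the complex and the transition state by a few kcal/mol against the separated molecules. This step's barrier is 8.2 kcal/mol at B3LYP-D3(BJ)/def2-SVP and 11.0 kcal/mol at ωB97M-V/def2-TZVP: it moves by +2.8 kcal/mol. In its class, 248 steps computed alike, the same change comes to +3.2 kcal/mol in the median and to between +2.1 kcal/mol and +3.8 kcal/mol in eight of ten: this step lies inside that span. A next step of this class computed alike: its barrier at B3LYP-D3(BJ)/def2-SVP plus the class's median, give or take 1.1 kcal/mol, is what to expect at ωB97M-V/def2-TZVP: it held in eight of ten or more of these steps. This step's own sum, 11.4 kcal/mol, misses its barrier at ωB97M-V/def2-TZVP by 0.4 kcal/mol: within the allowance; taken as it is, the barrier at B3LYP-D3(BJ)/def2-SVP misses that at ωB97M-V/def2-TZVP by 2.8 kcal/mol; this step is one of the 248 steps counted.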